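`CC(C)[C:8]#[N+:3][O-:1].C1CC1[C:9]#[CH:7]>>CC(C)[c:8]1[n:3][o:1][cH:7][c:9]1C1CC1`

`CC(C)[C:8]#[N+:3][O-:1].FC(F)(F)[C:9]#[CH:7]>>CC(C)[c:8]1[n:3][o:1][cH:7][c:9]1C(F)(F)F`

As drawn, from left to right, either reaction is a 1,3-dipolar cycloaddition of a nitrile oxide to an alkyne.

What stays the same in both: the nitrile oxide. It's the identical molecule each time, with an isopropyl group on C8, then the chain C8, N3, O1, a formal plus charge on N3 and a formal minus charge on O1. The other partner is always a terminal alkyne, C9 triple-bonded to C7, with a hydrogen on C7. The bond changes are also shared. Two new bonds form, C8-C9 and O1-C7, and no bond is drawn as breaking. C8-N3 and C9-C7, both drawn triple on the left, stand as ring bonds on the right, and N3-O1 becomes part of the ring too. The one thing changed is the group on C9. In the cyclopropyl member it's a three-membered carbon ring, attached through one of its ring carbons. In the trifluoromethyl member it's a carbon carrying three fluorines. Either way, the group sits directly on an atom that gains a bond. Each product is an isoxazole, a five-membered ring running O1, N3, C8, C9, C7, with the varied group kept on C9 and the hydrogen kept on C7.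

The energies in both media rest on the geometries optimised in the gas phase; all barriers here are electronic energies from one level, B3LYP-D3(BJ)/def2-SVP; two barriers that lie 1.0 kcal/mol or less apart count as too close to call; both members' barriers are counted from the separated molecules.

In the gas phase one finds a barrier of 11.8 kcal/mol for the cyclopropyl member and of 4.7 kcal/mol for the trifluoromethyl member, a gap of 7.1 kcal/mol with the trifluoromethyl member as the lower.

The barriers in a conductor-like polarizable continuum model of toluene are 12.9 kcal/mol for the cyclopropyl member and 6.4 kcal/mol for the trifluoromethyl member; the trifluoromethyl member's is the lower by 6.5 kcal/mol.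

Going from the gas phase to the conductor-like model of toluene, the barrier of the cyclopropyl member moves by +1.1 kcal/mol, that of the trifluoromethyl member by +1.7 kcal/mol; the gap between the two, counted as the trifluoromethyl member's barrier less the cyclopropyl member's, changes from -7.1 kcal/mol to -6.5 kcal/mol, by 0.6 kcal/mol.

Across 342 counted pairs of 234 reactions in this class, the median size of a barrier's move is 1.1 kcal/mol, that of a gap's move 0.2 kcal/mol; 0.5 kcal/mol or less is the move of eight gaps in ten; taken over the 180 pairs whose gap is called in the gas phase: the same order in the conductor-like model of toluene in 162, the other order in none, too close to call in 18; this pair is among those counted.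

Should a further pair of this class come up, the gap in the conductor-like model of toluene is estimated as the gap in the gas phase, plus or minus 0.5 kcal/mol in eight cases of ten; a single barrier is another matter: its median move, 1.1 kcal/mol, is at least twice the gap's, 0.2 kcal/mol; these numbers are on the change of medium alone, not on how true the continuum model is.

This pair's own move of the gap, 0.6 kcal/mol, lies beyond the 0.5 kcal/mol that covers eight cases of ten; the trifluoromethyl member has the lower barrier in the gas phase and in the conductor-like model of toluene alike: the order holds.

How often such an estimate holds was counted on some computed cases of the class; for further cases it may hold less often.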